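`C[N:4]1N[C:1](=O)[CH:3](C)[C:2]1=O`

Student: If a paper quotes one barrier for this ring cleavage, how far does that number depend on the level at which it was evaluated?

Tutor: Begin with the atoms where the bonds change: C1, C3, C2 and N4. At the saddle point these reacting atoms form a ring of four. Now read the reactant, `C[N:4]1N[C:1](=O)[CH:3](C)[C:2]1=O`. It is a ring of five atoms as drawn. C3 carries a methyl group and stands between the two carbonyl carbons C1 and C2. N4 carries the other methyl group and is bonded to C2 and to the ring nitrogen that bears a hydrogen, which in turn is bonded to C1.

What has to happen to reach `C[CH:3]=[C:2]=O` and `C[N:4]1N[C:1]1=O`? C3-C1 breaks and N4-C2 breaks, which frees C3 and C2 as one fragment. C3-C2 rises to a double bond. N4-C1 forms, so N4, its nitrogen neighbour and C1 close a ring of three atoms as drawn, with the carbonyl oxygen still on C1.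

The saddle point and the minima on both sides of it were optimised at B3LYP-D3(BJ)/def2-SVP. Every other level is a single point on those geometries. That leaves open questions. How high is the barrier at the geometry's own level? What does each other level give? Which way does each shift point?

A convention comes before any energy: unless something else is named, an energy here is an electronic energy at B3LYP-D3(BJ)/def2-SVP in the gas phase, and a barrier is counted from the minimum at the reactant end of the path.

For this step, the calculation gives a 96.2 kcal/mol barrier in electronic energy above the minimum at the reactant end of the path at B3LYP-D3(BJ)/def2-SVP in the gas phase. Taking away the dispersion correction leaves a 97.4 kcal/mol barrier in electronic energy above the minimum at the reactant end of the path at B3LYP/def2-SVP//B3LYP-D3(BJ)/def2-SVP in the gas phase. On the part of that term, at B3LYP-D3(BJ)/def2-SVP, in electronic energy, the D3(BJ) dispersion term lowers the barrier, counted from the minimum at the reactant end of the path, by 1.2 kcal/mol. The next level in line yields a 95.3 kcal/mol barrier in electronic energy above the minimum at the reactant end of the path at M06-2X/def2-TZVP//B3LYP-D3(BJ)/def2-SVP in the gas phase. The remaining one yields a 97.4 kcal/mol barrier in electronic energy above the minimum at the reactant end of the path at ωB97M-V/def2-TZVP//B3LYP-D3(BJ)/def2-SVP in the gas phase.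

The reaction energies deserve a paragraph of their own. The optimisation level has a 73.4 kcal/mol reaction energy in electronic energy between the minima at the two ends of the path at B3LYP-D3(BJ)/def2-SVP in the gas phase. Then come a 71.5 kcal/mol reaction energy in electronic energy between the minima at the two ends of the path at B3LYP/def2-SVP//B3LYP-D3(BJ)/def2-SVP in the gas phase, a 68.0 kcal/mol reaction energy in electronic energy between the minima at the two ends of the path at M06-2X/def2-TZVP//B3LYP-D3(BJ)/def2-SVP in the gas phase and a 70.2 kcal/mol reaction energy in electronic energy between the minima at the two ends of the path at ωB97M-V/def2-TZVP//B3LYP-D3(BJ)/def2-SVP in the gas phase.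

Now the shifts against the geometry's own level, in the same order. In electronic energy in the gas phase, the change from B3LYP-D3(BJ)/def2-SVP to M06-2X/def2-TZVP//B3LYP-D3(BJ)/def2-SVP moves the barrier, counted from the minimum at the reactant end of the path, by 0.9 kcal/mol, which counts as about the same. In electronic energy in the gas phase, the change from B3LYP-D3(BJ)/def2-SVP to ωB97M-V/def2-TZVP//B3LYP-D3(BJ)/def2-SVP raises the barrier, counted from the minimum at the reactant end of the path, by 1.2 kcal/mol.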